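`C/[CH:3]=[CH:7]\[C:6](N)=[C:8](\C)O`

Student: If a paper quotes a barrier for this ring closure, how far does that number depend on the level named beside it?

Tutor: Start with the bonds. One new bond is made: C8-C3 forms, joining the two ends of the four-carbon chain C3, C7, C6, C8. Nothing is broken outright, but the bonds along the chain are redrawn. C8-C6 drops to a single bond, C6-C7 rises to a double bond, and C7-C3 drops to a single bond. You can read all of this by setting the open chain `C/[CH:3]=[CH:7]\[C:6](N)=[C:8](\C)O` beside the closed product `C[CH:3]1[CH:7]=[C:6](N)[C:8]1(C)O`. In the product the amino group still stands on C6, the hydroxyl group and a methyl group stand on C8, and C3 carries the other methyl group. At the saddle point the reacting atoms form a ring of four atoms.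

Now your question splits into several. How high is the barrier at the level where the structures were optimised? What does the dispersion term contribute to it? What does a level with another functional and another basis set give on the same structures? And where does the product lie relative to the reactant at each level?

Before any energy, the convention: barriers are counted from the minimum at the reactant end of the path; unless something else is named they are given in electronic energy, in the gas phase, at B3LYP-D3(BJ)/def2-SVP. All other levels are single points on the saddle point and the two minima optimised there.

For the closure itself the calculation finds a barrier of 47.8 kcal/mol in electronic energy above the minimum at the reactant end of the path at B3LYP-D3(BJ)/def2-SVP in the gas phase. The product end of the path corresponds to a 7.2 kcal/mol reaction energy in electronic energy between the minima at the two ends of the path at B3LYP-D3(BJ)/def2-SVP in the gas phase.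

Next, leave the dispersion term out. The result is a barrier of 48.5 kcal/mol in electronic energy above the minimum at the reactant end of the path at B3LYP/def2-SVP//B3LYP-D3(BJ)/def2-SVP in the gas phase. As for the size of that term, at B3LYP-D3(BJ)/def2-SVP, in electronic energy, the D3(BJ) dispersion term moves the barrier, counted from the minimum at the reactant end of the path, by 0.8 kcal/mol, which counts as about the same. The two ends of the path are then separated by a 7.3 kcal/mol reaction energy in electronic energy between the minima at the two ends of the path at B3LYP/def2-SVP//B3LYP-D3(BJ)/def2-SVP in the gas phase.

Then comes the remaining level, where both functional and basis set are different. Here the computed value is a barrier of 51.4 kcal/mol in electronic energy above the minimum at the reactant end of the path at M06-2X/def2-TZVP//B3LYP-D3(BJ)/def2-SVP in the gas phase. For the reaction energy this single point yields a 5.6 kcal/mol reaction energy in electronic energy between the minima at the two ends of the path at M06-2X/def2-TZVP//B3LYP-D3(BJ)/def2-SVP in the gas phase. Set against the geometry's own level, going from B3LYP-D3(BJ)/def2-SVP to M06-2X/def2-TZVP//B3LYP-D3(BJ)/def2-SVP, in electronic energy in the gas phase, raises the barrier, counted from the minimum at the reactant end of the path, by 3.7 kcal/mol.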